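My first look is the forecaster's first look: `[nH]1c2Nc3[nH]nc(c3[C@@]3(c2c(=O)[nH]c1=O)c1c[c:1]([cH:8][cH:2]c1NC3=O)[N+]([O-])=O)-c1ccccc1.F[C:6](F)F>>[nH]1nc(-c2ccccc2)c2[C@@]3(C(=O)NC4=[CH:2][C@@H:8]([C:6](F)(F)F)[C:1]([N+]([O-])=O)C=C43)c3c([nH]c([nH]c3=O)=O)Nc12`. The forecaster thought the electrophilic trifluoromethyl radical would attack C8.

The drawing shows an addition of a small carbon radical to a ring carbon of a six-membered aromatic ring.

I read the structures before anything else. The ring in question is six-membered. C1 carries the nitro group. C8 carries a hydrogen and sits between C1 and C2. C6 is the radical carbon, with its three fluorines. One bond forms: C8-C6. On the right, C8 holds a hydrogen and the trifluoromethyl group, and C8-C1 and C2-C8 are drawn as single bonds. I fix that and move on.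

Now the forecaster's reasoning, one step at a time. The forecaster reasoned that such a reactive radical and such a strong new bond should make the step clearly exothermic, with an early transition state. The forecaster judged that the new bond should more than repay what the ring gives up. The forecaster reasoned that the nitro group would pull electron density from the ring and weaken any polar assistance. It expected the electronic barrier to sit slightly above that of a plain electron-neutral ring. The forecaster assumed that joining two separate species at standard pressure would cost much translational and rotational entropy. It concluded that this cost should dominate the free energy barrier. The forecaster expected the early transition state to leave the forming bond long.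

I have the reasoning down. I turn to the calculation. Counting starts at the isolated molecules, with gas-phase free energy (298 K and 1 atm, Grimme's treatment of low modes). A neural network potential named OrbMol v2 gave the energies and structures.

What is the barrier? The calculation arrives at a barrier that comes to 14.3 kcal/mol. The blind forecast of 13.0 kcal/mol for the barrier came out 1.3 kcal/mol too low. One starting conformer stands behind the barrier.

How do the two sides compare? Next comes a reaction energy that comes to -11.2 kcal/mol between the separate, relaxed molecules of both sides.

I go to the ring bonds and take each in turn. For the bond on the nitro side, the computation finds C8-C1 at 1.38 Å at the reactant end, then a C8-C1 distance of 1.41 Å in the transition structure, then a C8-C1 distance of 1.50 Å at the path's end. On the other side of C8 I write down a C2-C8 distance of 1.39 Å at the reactant end of the path, then a C2-C8 distance of 1.41 Å in the transition state, then a C2-C8 distance of 1.50 Å at the product end.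

One question remains: the new bond. The optimised structures give a C8-C6 separation of 1.54 Å in the path's last minimum and a C8-C6 distance of 2.21 Å in the transition structure. The guess of 2.30 Å for C8-C6 turned out 0.09 Å too long. The potential imitates ωB97M-V/def2-TZVPD. To agree with DFT on like steps, the energy of the separated reactants was raised by four tenths of a kcal/mol.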